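`COC(OC)[C@@:2]1(C)[C:1](=O)[CH:5]=[C:9]1C`

The bond that has to break is C1-C2, in `COC(OC)[C@@:2]1(C)[C:1](=O)[CH:5]=[C:9]1C>>COC(OC)/[C:2](C)=[C:9](/C)[CH:5]=[C:1]=O`. No bond forms between atoms that start apart. C1-C5 rises to a double bond, C9-C2 rises to a double bond, and C5-C9 drops to a single bond. The drawn reactant is a four-membered carbon ring with a ketone in it. C1 carries the carbonyl oxygen, C5 carries a hydrogen and C9 a methyl group; C2 holds a methyl group and a dimethoxymethyl group.

As drawn, from left to right, this step is an electrocyclic ring opening of a cyclobutenone to a vinylketene.

How high is the pass between the two ends? Does that height stay put when the kind of energy changes? From which point is it counted? And where does the step end up?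

The figures here need a convention: barriers are counted from the reactant at its lowest located minimum; unless something else is named they are given in electronic energy, in the gas phase, at ωB97M-V/def2-TZVP//B3LYP-D3(BJ)/def2-SVP. The step then shows a barrier of 32.1 kcal/mol in electronic energy above the reactant at its lowest located minimum at ωB97M-V/def2-TZVP//B3LYP-D3(BJ)/def2-SVP in the gas phase.

Now the vibrations enter, one term at a time. With zero-point energy the step shows a barrier of 30.1 kcal/mol in electronic energy with zero-point energy above the reactant at its lowest located minimum at ωB97M-V/def2-TZVP//B3LYP-D3(BJ)/def2-SVP in the gas phase. Next comes a barrier of 30.3 kcal/mol in enthalpy above the reactant at its lowest located minimum at ωB97M-V/def2-TZVP//B3LYP-D3(BJ)/def2-SVP in the gas phase. The enthalpy of activation is the heat that the reactant has to take up, at constant pressure, to reach the saddle point. Free energy is the next kind, and the harmonic treatment of the vibrations gives a barrier of 29.6 kcal/mol in free energy (harmonic, 1 atm) above the reactant at its lowest located minimum at ωB97M-V/def2-TZVP//B3LYP-D3(BJ)/def2-SVP in the gas phase. Treated after Grimme, the low modes bring a barrier of 29.8 kcal/mol in free energy (low modes after Grimme, 1 atm) above the reactant at its lowest located minimum at ωB97M-V/def2-TZVP//B3LYP-D3(BJ)/def2-SVP in the gas phase.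

The standard state is the last choice. With the standard state changed, the harmonic figure is a barrier of 29.6 kcal/mol in free energy (harmonic, 1 M) above the reactant at its lowest located minimum at ωB97M-V/def2-TZVP//B3LYP-D3(BJ)/def2-SVP in the gas phase. The Grimme treatment, on that same standard state, gives a barrier of 29.8 kcal/mol in free energy (low modes after Grimme, 1 M) above the reactant at its lowest located minimum at ωB97M-V/def2-TZVP//B3LYP-D3(BJ)/def2-SVP in the gas phase.

So far every figure has shared the zero named above. The end of the path offers a second starting point, the minimum at its reactant end. Here the step shows a barrier of 31.4 kcal/mol in electronic energy above the minimum at the reactant end of the path at ωB97M-V/def2-TZVP//B3LYP-D3(BJ)/def2-SVP in the gas phase.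

The path ends at `COC(OC)/C(C)=C(/C)C=C=O`. The step has a 4.8 kcal/mol reaction energy in electronic energy between the minima at the two ends of the path at ωB97M-V/def2-TZVP//B3LYP-D3(BJ)/def2-SVP in the gas phase. It also has a 0.8 kcal/mol reaction energy in electronic energy between the minima at the two ends of the path at B3LYP-D3(BJ)/def2-SVP in the gas phase.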